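Made and broken, reading straight off `CN(C)C(=O)[CH2:3][C:4](=O)[CH:7]=[N+:5]=[N-:2]>>CN(C)C(=O)[CH2:3][CH:7]=[C:4]=O.[N:5]#[N:2]`: C3-C7 forms; C3-C4 and C7-N5 break. As drawn, from left to right, this step is a Wolff rearrangement. One molecule goes in, `CN(C)C(=O)CC(=O)C=[N+]=[N-]`, and two come out.

Walking the reactant from the left: a dimethylamide group, whose carbonyl carbon is bonded to the methylene carbon C3; then C3 bonded to the ketone carbon C4, which carries a doubly bonded oxygen; then C4 bonded to C7, a carbon with one hydrogen; then C7 double-bonded to N5, which is double-bonded to the end nitrogen N2. Formal charges as drawn: plus on N5, minus on N2, so the chain of C7, N5 and N2 is a diazo group, neutral overall.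

Reacting atoms, one at a time. C3 carries two hydrogens and the amide carbonyl carbon on both sides of the arrow, and those attachments stay untouched. C4 keeps its oxygen. The dimethylamide group is the same on both sides. N5 and N2 stay bonded to each other and leave as the free molecule `[N:5]#[N:2]`, where N5-N2 rises to a triple bond and neither nitrogen carries a formal charge.

The other product is `CN(C)C(=O)[CH2:3][CH:7]=[C:4]=O`. New in it are the C3-C7 bond and the double bond C4-C7, which make it a ketene: C4 now bears double bonds to C7 and to oxygen, and C7 bears one hydrogen, C3 and C4.

Gas phase, electronic energies, barriers from the reactant at its lowest located minimum; the geometries come from B3LYP-D3(BJ)/def2-SVP. -4.2 kcal/mol: by so much this step's barrier moves from M06-2X/def2-TZVP, 38.7 kcal/mol, to ωB97M-V/def2-TZVP, 34.5 kcal/mol. For that change the class's median is -4.0 kcal/mol over 101 steps computed alike; eight of ten lie between -4.3 kcal/mol and -3.7 kcal/mol; this step lies inside that span. Add the class's median to a barrier at M06-2X/def2-TZVP: in eight of ten or more of these steps the sum lay within 0.3 kcal/mol of the barrier at ωB97M-V/def2-TZVP; on a next step of the class allow for as much. For this step too the sum came within the allowance: 34.7 kcal/mol, 0.2 kcal/mol from its barrier at ωB97M-V/def2-TZVP; without the median added the miss is 4.2 kcal/mol; this step is one of the 101 steps counted.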